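`CN(C)C(=O)[C:10]1=[CH:8][C@H:3]2[CH:9]=[CH:4][C@@H:5]1[CH2:7][CH2:6]2`

How high is the barrier for this bridged amide to shed ethylene, and how far does that number shift from one setting to another?

Start with the groups, while the skeleton is still whole. The dimethylamide group sits on C10, a ring carbon with a double bond to C8 and a single bond to C5. C8 carries one hydrogen and is bonded to C3. C3 and C5 are the two bridgeheads, each with one hydrogen, and three two-carbon bridges run between them: one is C8 and C10, another is C9 and C4, each drawn with a double bond, and the remaining one is the saturated pair C6 and C7. So C10 is one bond from C5 and two bonds from C3, and the two bridgeheads are different atoms.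

The reaction as drawn is `CN(C)C(=O)[C:10]1=[CH:8][C@H:3]2[CH:9]=[CH:4][C@@H:5]1[CH2:7][CH2:6]2>>CN(C)C(=O)[c:10]1[cH:8][cH:3][cH:9][cH:4][cH:5]1.[CH2:7]=[CH2:6]`.

Read across the arrow. Two bonds break, C3-C6 and C5-C7, and the saturated bridge leaves as ethylene. C7-C6 rises to a double bond. The six carbons C10, C8, C3, C9, C4 and C5 remain as the six-membered ring of the product, with the dimethylamide group on C10. C3-C8, C3-C9, C10-C5 and C5-C4 gain double-bond character in the same step. C8-C10 and C4-C9 are drawn as double bonds in the reactant and as bonds of the six-membered ring in the product. No hydrogen changes its carbon, no atom bears a formal charge on either side, and the carbonyl group and both methyl groups stay as drawn. One molecule becomes two. What remains to ask is how high the saddle point stands between these two ends.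

Each number in a solvent rests on single points at the gas-phase geometries, in electronic energy at B3LYP-D3(BJ)/def2-SVP, and is set against the gas phase; the barrier is counted from the minimum at the reactant end of the path; up to 0.5 kcal/mol counts as about the same. The calculation finds a barrier of 28.1 kcal/mol in the gas phase. Acetonitrile lowers the barrier by 0.1 kcal/mol in the conductor-like model and raises it by 0.5 kcal/mol in SMD: both count as about the same as in the gas phase. Toluene lowers the barrier by 0.1 kcal/mol in the conductor-like model and raises it by 0.7 kcal/mol in SMD: the first counts as about the same as in the gas phase. Between the two solvents in the conductor-like model the barrier differs by 0.0 kcal/mol, which counts as about the same. The charges are IAO charges. The labelled atoms are the eight ring carbons C3, C4, C5, C6, C7, C8, C9 and C10: at them C3-C6 and C5-C7 break, C7-C6 rises to a double bond, C3-C8, C3-C9, C10-C5 and C5-C4 gain double-bond character, and C8-C10 and C4-C9 pass from drawn double bonds to bonds of the six-membered ring of the product. Signs aside, the labelled atoms bear about as much charge at the transition state as at the reactant end of the path. Of every 100 steps computed alike whose labelled atoms bear about as much charge, signs aside, at the transition state, acetonitrile in the conductor-like model lowers the barrier in 51, leaves it about the same in 33 and raises it in 16: this step is one of the 33 with about the same barrier; in SMD acetonitrile leaves this step's barrier about the same.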